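Here is the molecule: `Cc1nc(C(=O)NC2CC2)[cH:10][c:5](-[c:1]2[cH:2]ccc[c:3]2[F:6])[c:4]1[CH2:9]N`. Start at the cyclopropyl ring at one end of the drawing. Its carbon carries the amide nitrogen, and the amide carbonyl sits on a pyridine ring, on the carbon beside the ring nitrogen. Walk on around that ring through C10 and reach C5, where a fluorophenyl ring joins through C1. The pyridine also carries a methyl group, with an aminomethyl group as its neighbour. The moving part is the C1-C5 bond, with the fluorophenyl ring riding on it. The step is a biaryl-type turn through the plane. Of the four atoms beside the axis, C2 bears a hydrogen, C3 bears a fluorine, C10 bears a hydrogen and C4 bears a methylene carbon. In the flat form C3 lines up with C10, and C2 with C4.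

The forecaster noticed that both rings were unsymmetrical about the bond, with a fluorine and a hydrogen on the moving ring and a small hydrogen and a bulky aminomethyl carbon on the pyridine. It judged this passage the easier of the possible ones, because the larger groups sat on opposite sides and never met. The main cost, it reasoned, lay in H2 pressing against the aminomethyl carbon and its hydrogens, much like the contact in an ortho-methyl biaryl, while the fluorine against H10 added a mild extra cost, partly offset by weak electrostatic attraction and regained conjugation across the bond. The neighbouring ring methyl buttressed the aminomethyl group and stopped it leaning away, which pushed the barrier up a little. Bond stretching, ring bending and rotation of the amine out of the plane offered some relief, which kept its estimate moderate. For the start it pictured well-twisted rings, steeper than in a simple biaryl with one ortho group, perhaps helped by a weak contact between the amine and the fluorine or the ring face.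

The origin of the structures and energies is OrbMol v2 (a neural network potential). At the transition state the twist of one ring against the other comes to 8°; it is about 60° in the first minimum and about 80° in the second minimum. On the twist at the start the forecaster named 62°, which is about 2° too wide. The potential was built to copy ωB97M-V in def2-TZVPD. Watch the hinge first. C1-C5 goes from 1.49 Å in the first minimum to 1.51 Å at the saddle and to 1.49 Å in the second minimum. The angle C1-C5-C10 goes from 119° through 119° in the transition structure to 120°. The torsion C3-C1-C5-C4 is 171° at the saddle. Then come the ring edges. Where C3 passes C10, F6···H10 closes to 1.97 Å at the saddle. Where C2 passes C4, the nearest approach is H2···H9 at 1.78 Å. Gas-phase electronic energy is meant, counted from the starting form. The passage costs a barrier of 13.2 kcal/mol. The path began from a single initial conformer. On the barrier the forecaster offered 8.0 kcal/mol, which is 5.2 kcal/mol too low. The step ends 1.1 kcal/mol above its start. The second minimum faces a barrier of 12.1 kcal/mol for the way back. The passage with C3 facing C4 was not computed.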